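The forecaster could see the structures, the bonds that change, the level, the medium and the question put to it. It could see no energy, no length and no charge from the calculation. The step in question is `[SH-:4].C[S:9](=O)(=O)[N:1]1C[CH2:2]1>>C[S:9](=O)(=O)[N-:1]C[CH2:2][SH:4]`. As drawn, from left to right, this step is a ring opening of an aziridine by an anionic nucleophile. Partner A is `[SH-:4]`, which bears S4, and partner B is `C[S:9](=O)(=O)[N:1]1C[CH2:2]1`, which bears N1, C2 and S9. Partner B contains a three-membered ring. N1 carries the methanesulfonyl group through S9, and C2 is a ring methylene. On the drawing, S4-C2 forms and C2-N1 breaks. The formal negative charge stands on S4 on the left side and on N1 on the right, where S4 also carries a hydrogen.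

The forecaster pictured partner A attacking C2 in a backside displacement, with the leaving nitrogen held within the ring. It reasoned that the methanesulfonyl group should let N1 depart as a stabilised sulfonamide anion. The forecaster judged that C2, with no substituent, should be open to approach. It argued that opening the ring should supply a strong driving force, and that a soft, polarizable partner A should bond well to a saturated carbon. The forecaster concluded that the barrier should stay below what an aziridine without the sulfonyl group would need. The forecaster expected an early transition state because the reaction should be strongly exothermic. It reasoned that S4-C2 should still be long at that point, and that C2-N1 should be stretched but far from cleaved. The forecaster expected S4-C2 to be considerably the longer of the two there.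

With that the forecast is complete, and the calculation takes over. Along the path the bonds change in one stage. For the bond that forms, the calculation has S4-C2 at 1.84 Å at the product end of the path and S4-C2 at 2.63 Å at the transition state. The forecast of 2.55 Å for S4-C2 came out 0.08 Å too short, which counts as a hit. Turning to the bond that breaks, the optimised structures have C2-N1 at 1.48 Å at the reactant end of the path and C2-N1 at 1.87 Å at the transition state. The forecast of 2.00 Å for C2-N1 came out 0.13 Å too long, which counts as a hit.

Lengths alone leave open how much of each bond remains, and that calls for a second measure. The bond orders are of Wiberg's kind, in the IAO basis and the charges are IAO charges, at B3LYP-D3(BJ)/ma-def2-SVP (with p functions on hydrogen). The computed saddle point carries an S4-C2 bond order of 0.31 at the transition state, a C2-N1 bond order of 0.54 and an S9-N1 bond order of 0.90. How far the two drawn changes have come is the next question. S4-C2 stands at 31% of its change in bond order, and C2-N1 stands at 44% of its change in bond order. On average the two forming and breaking bonds stand at 38% of their change in bond order, with a synchronicity of 0.82 at the transition state. The blind forecast that the transition state would be early holds: the transition state is early.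

Charge is the next quantity to follow along the path. On the sulfur side the structures show S4 with a charge of -1.06 e at the reactant end of the path and S4 with a charge of -0.82 e at the transition state. At the attacked carbon they show C2 with a charge of -0.16 e at the reactant end of the path and C2 with a charge of -0.13 e at the transition state. On the nitrogen side the computed values are N1 with a charge of -0.52 e at the reactant end of the path and N1 with a charge of -0.71 e at the transition state. Counted by partner, partner A has given up 0.26 e of charge at the transition state, and partner B has taken up 0.26 e of charge at the transition state.

The frontier orbitals of the two partners belong beside these charges. The calculation places the HOMO of partner A at -5.4 eV at B3LYP-D3(BJ)/ma-def2-SVP (with p functions on hydrogen) and the LUMO of partner B at 0.2 eV at B3LYP-D3(BJ)/ma-def2-SVP (with p functions on hydrogen). The gap from the HOMO of partner B to the LUMO of partner A at B3LYP-D3(BJ)/ma-def2-SVP (with p functions on hydrogen), 8.5 eV, is larger than the gap from the HOMO of partner A to the LUMO of partner B at B3LYP-D3(BJ)/ma-def2-SVP (with p functions on hydrogen), 5.6 eV.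

Energies enter the discussion at this point. Energies are given in enthalpy at ωB97M-V/def2-TZVP//B3LYP-D3(BJ)/ma-def2-SVP (with p functions on hydrogen) in a conductor-like polarizable continuum model of methanol, unless something else is named, and a barrier is counted from the separated molecules; the geometries were optimised in that medium too. The step as a whole comes with a -20.7 kcal/mol reaction energy in enthalpy between the separate, relaxed molecules of the two sides at ωB97M-V/def2-TZVP//B3LYP-D3(BJ)/ma-def2-SVP (with p functions on hydrogen) in a conductor-like polarizable continuum model of methanol. The saddle point can then be split into what each partner pays in shape and what the pair regains in contact. The electronic distortion energy of partner B at B3LYP-D3(BJ)/ma-def2-SVP (with p functions on hydrogen) in a conductor-like polarizable continuum model of methanol, 21.3 kcal/mol, is larger than that of partner A, 0.0 kcal/mol. The 0.0 kcal/mol of electronic energy to distort partner A, the 21.3 kcal/mol of electronic energy to distort partner B and the electronic interaction energy of -7.3 kcal/mol between them add up to the barrier of 14.0 kcal/mol in electronic energy above the separated molecules at B3LYP-D3(BJ)/ma-def2-SVP (with p functions on hydrogen) in a conductor-like polarizable continuum model of methanol.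

A comparison with the isolated molecules comes next. Going from the gas phase to a conductor-like polarizable continuum model of methanol at B3LYP-D3(BJ)/ma-def2-SVP (with p functions on hydrogen), both on the geometries optimised in a conductor-like polarizable continuum model of methanol, in electronic energy, raises the barrier, counted from the separated molecules, by 21.3 kcal/mol.

Last comes the height of the barrier itself, across the functionals and basis sets of the calculation. With the saddle point and the minima on both sides kept as optimised at B3LYP-D3(BJ)/ma-def2-SVP (with p functions on hydrogen), the barrier in enthalpy above the separated molecules in a conductor-like polarizable continuum model of methanol comes to 13.7 kcal/mol at B3LYP-D3(BJ)/ma-def2-SVP (with p functions on hydrogen), 10.9 kcal/mol at B3LYP-D3(BJ)/def2-TZVP, 13.4 kcal/mol at PBE0-D3(BJ)/def2-TZVP, 16.9 kcal/mol at ωB97X-D/def2-TZVP and 15.1 kcal/mol at ωB97M-V/def2-TZVP. The blind forecast of 12.0 kcal/mol for the barrier in enthalpy above the separated molecules at ωB97M-V/def2-TZVP//B3LYP-D3(BJ)/ma-def2-SVP (with p functions on hydrogen) in a conductor-like polarizable continuum model of methanol came out 3.1 kcal/mol too low.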